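Start with the groups on the reacting atoms, as drawn: `C/[C:5](=[N:1]\c1ccccc1F)[O:6][c:4]1ccccc1>>C[C:5]([N:1](c1ccccc1F)[c:4]1ccccc1)=[O:6]`. As drawn, from left to right, this step is a Chapman rearrangement.

The reactant, `C/[C:5](=[N:1]\c1ccccc1F)[O:6][c:4]1ccccc1`, is an aryl imidate. C5 is the hub: it carries a methyl group, a double bond to N1 and a single bond to O6, and it bears no hydrogen. N1 has two neighbours, C5 and a carbon of a fluorophenyl ring. The fluorine stands ortho, on the ring carbon next to the one bonded to N1. O6 also has two neighbours, C5 and C4. C4 is the carbon of an unsubstituted phenyl ring that bears O6, and it has no hydrogen either. So one ring hangs on the chain through oxygen and the other through nitrogen. The two ends of the new bond, C4 and N1, are separated by O6 and C5, and no bond joins them in the reactant.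

All four bonds that change lie among C4, O6, C5 and N1. C4-O6 breaks and C4-N1 forms, so the phenyl ring passes from oxygen to nitrogen. O6-C5 rises to a double bond and C5-N1 drops to a single bond. No atom is added or lost, which makes reactant and product isomers. The methyl group stays on C5, and the fluorophenyl ring stays on N1.

The product, `C[C:5](=[O:6])[N:1]([c:4]1ccccc1)c1ccccc1F`, is an amide. New in it are the C4-N1 bond, which gives N1 three carbon neighbours, and the carbonyl group at C5, with O6 now terminal.

Counted from the reactant at its lowest located minimum: electronic energies, gas phase, geometries from B3LYP-D3(BJ)/def2-SVP throughout. Between M06-2X/def2-TZVP and ωB97M-V/def2-TZVP this step's barrier moves by -3.2 kcal/mol: from 46.7 kcal/mol to 43.5 kcal/mol. Its class, 102 steps computed alike, has a median of -3.0 kcal/mol for that change, with eight of ten from -3.7 kcal/mol to -2.7 kcal/mol: this step lies inside that span. In eight of ten or more of these steps the class's median, added to the barrier at M06-2X/def2-TZVP, gave the barrier at ωB97M-V/def2-TZVP to within 0.7 kcal/mol: on a next step of the class computed alike allow for that much. Held against this step: the sum, 43.7 kcal/mol, lies 0.2 kcal/mol from the barrier at ωB97M-V/def2-TZVP, 43.5 kcal/mol: inside the allowance.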